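`FC(F)(F)[CH:6]=[CH2:9].C1CCC([C:4](=[O:1])[O:5][OH:2])C1`

Start with the drawing, as I do before weighing anything out. The alkene is a short one: C6 carries the trifluoromethyl group and one hydrogen, and C9 is a methylene end. The oxidant is a peracid built on a five-membered carbon ring. That ring is attached to C4; C4 also holds the carbonyl oxygen O1 and the singly bonded O5, O5 is joined to O2, and O2 carries H2. The full step as drawn is `FC(F)(F)[CH:6]=[CH2:9].C1CCC([C:4](=[O:1])[O:5][OH:2])C1>>FC(F)(F)[C@H:6]1[CH2:9][O:2]1.C1CCC([C:4]([OH:1])=[O:5])C1`. As drawn, from left to right, this step is an epoxidation of an alkene by a peracid (the Prilezhaev reaction).

Now read the two sides against each other. O2 leaves the peracid and ends up joined to both C6 and C9, so C9-O2 and C6-O2 form. The right-hand side of the drawing shows a three-membered ring with one oxygen in it. O2-O5 breaks and O2-H2 breaks, and H2 ends up on O1, where H2-O1 forms. That makes three bonds forming and two breaking. C9-C6 drops to a single bond. C4-O1 drops to a single bond, and O5-C4 rises to a double bond. The trifluoromethyl group stays on C6 and the ring stays on C4.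

The drawing leaves open how these changes share out along the path, so I walk it from the left-hand side. The path runs in one stage. Where does the transition state lie? The transition state lies at 48% of the stretch of the path in which the bonds change.

For the numbers on this walk, energies are given in electronic energy at B3LYP-D3(BJ)/def2-SVP in the gas phase, unless something else is named, and a barrier is counted from the complex of the two partners. The bond orders are of Wiberg's kind, in the IAO basis and the charges are IAO charges.

How high is the pass? The calculation gives a barrier of 26.6 kcal/mol in electronic energy above the complex of the two partners at B3LYP-D3(BJ)/def2-SVP in the gas phase. Beside it stands a barrier of 35.7 kcal/mol in electronic energy above the complex of the two partners at ωB97M-V/def2-TZVP//B3LYP-D3(BJ)/def2-SVP in the gas phase. How much of their change have the forming and breaking bonds made at the transition state? The several forming and breaking bonds have made 33% of their change in bond order at the transition state, on average: by that measure (under 40% early, over 60% late) it is early; where it lies on the way, in per cent of the stretch, is another measure.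

Now look at the four bonds on O2, and at H2-O1. 50% into the stretch of the path in which the bonds change, the electronic energy at B3LYP-D3(BJ)/def2-SVP in the gas phase stands at 26.6 kcal/mol above the complex of the two partners; C9-O2 is 1.86 Å long (bond order 0.46), C6-O2 is 2.10 Å long (0.33), H2-O1 is 1.51 Å long (0.21), O2-H2 is 1.04 Å long (0.65), O2-O5 is 1.88 Å long (0.48).

Do O2-O5, H2-O1 and O2-H2 change together or one after the other? Along the path H2-O1 lags behind O2-O5, and along the path O2-H2 lags behind O2-O5. For H2 itself, along the path H2-O1 and O2-H2 change together. Which has come further at the transition state, C9-O2 or H2-O1? At the transition state, H2-O1 is less advanced than C9-O2. And where on the path is each of the two new bonds to O2 half changed? C9-O2 is half changed at 50% of the stretch of the path in which the bonds change, and C6-O2 is half changed at 64% of that stretch.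

Now read H2-O1 and O2-H2 again, along with the other bonds on O2. 99% into the stretch of the path in which the bonds change, the electronic energy at B3LYP-D3(BJ)/def2-SVP in the gas phase stands at 17.7 kcal/mol below the complex of the two partners; C9-O2 is 1.46 Å long (bond order 0.93), C6-O2 is 1.70 Å long (0.83), H2-O1 is 0.99 Å long (0.71), O2-H2 is 1.62 Å long (0.14), O2-O5 is 2.27 Å long (0.04).

At 99% of that stretch the path is not yet at its end: the energy there lies 33.2 kcal/mol above the minimum at the product end of the path. The step comes with a reaction energy of -50.9 kcal/mol in electronic energy between the minima at the two ends of the path at B3LYP-D3(BJ)/def2-SVP in the gas phase.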